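`N#CC[S@:6]([S:9][CH3:4])=[O:8]`

Look at the sulfur S6. It carries a double bond to O8, a methylene carbon bearing the cyano group, and a single bond to a second sulfur, S9. S9 in turn carries a methyl group: C4 is its carbon and H4 is one of its hydrogens. So O8 and H4 sit on the two ends of a short chain that runs through S6, S9 and C4. Here is the step as drawn: `N#CC[S@:6]([S:9][CH3:4])=[O:8]>>[CH2:4]=[S:9].N#CC[S:6][OH:8]`.

What has to change? Compare the two sides, and you can read it off. H4-C4 breaks, H4-O8 forms, and S9-S6 breaks. Then C4-S9 rises to a double bond and S6-O8 drops to a single bond. The step drawn here, read from left to right, is a syn elimination of a thiosulfinate over five centres, giving a thiocarbonyl compound and a sulfenic acid. On the right you have the two fragments apart, `[CH2:4]=[S:9]` and `N#CC[S:6][OH:8]`. At the saddle point, the reacting atoms H4, C4, S9, S6 and O8 form a ring of five atoms.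

How high does that saddle point lie, and what does the choice of level do to the number? You need a convention before any energy: the level is B3LYP-D3(BJ)/def2-SVP in the gas phase and the energies are given in electronic energy, unless something else is named; a barrier is counted from the reactant at its lowest located minimum. The saddle point and the minima on both sides were optimised at B3LYP-D3(BJ)/def2-SVP, and every other level here is a single point on those geometries.

Take the shifts ahead of the barriers. Start with the level that differs from the geometry's own in its basis set alone. In electronic energy in the gas phase, the change from B3LYP-D3(BJ)/def2-SVP to B3LYP-D3(BJ)/6-31G(d)//B3LYP-D3(BJ)/def2-SVP raises the barrier, counted from the reactant at its lowest located minimum, by 4.8 kcal/mol. Now change the functional as well, and take its two basis sets in turn. In electronic energy in the gas phase, the change from B3LYP-D3(BJ)/def2-SVP to ωB97X-D/6-311+G(d,p)//B3LYP-D3(BJ)/def2-SVP raises the barrier, counted from the reactant at its lowest located minimum, by 5.4 kcal/mol. And the last of the three? In electronic energy in the gas phase, the change from B3LYP-D3(BJ)/def2-SVP to ωB97X-D/def2-TZVP//B3LYP-D3(BJ)/def2-SVP raises the barrier, counted from the reactant at its lowest located minimum, by 11.2 kcal/mol.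

What, then, are the barriers themselves? On the geometries optimised at B3LYP-D3(BJ)/def2-SVP, the saddle point's and those of the minima on both sides, the barrier in electronic energy above the reactant at its lowest located minimum in the gas phase comes to 18.9 kcal/mol at B3LYP-D3(BJ)/def2-SVP, 23.7 kcal/mol at B3LYP-D3(BJ)/6-31G(d), 24.3 kcal/mol at ωB97X-D/6-311+G(d,p) and 30.1 kcal/mol at ωB97X-D/def2-TZVP.

What about the right side of the drawn step against the left? The calculation at the geometry's own level gives a reaction energy of 19.6 kcal/mol in electronic energy between the separate, relaxed molecules of the two sides at B3LYP-D3(BJ)/def2-SVP in the gas phase. Next stands a reaction energy of 22.6 kcal/mol in electronic energy between the separate, relaxed molecules of the two sides at B3LYP-D3(BJ)/6-31G(d)//B3LYP-D3(BJ)/def2-SVP in the gas phase. After it comes a reaction energy of 14.3 kcal/mol in electronic energy between the separate, relaxed molecules of the two sides at ωB97X-D/6-311+G(d,p)//B3LYP-D3(BJ)/def2-SVP in the gas phase, and the series closes with a reaction energy of 24.7 kcal/mol in electronic energy between the separate, relaxed molecules of the two sides at ωB97X-D/def2-TZVP//B3LYP-D3(BJ)/def2-SVP in the gas phase.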